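A: Take the structures as drawn: `C[Si](C)(C)[C:9]1=[CH:10][C@@H:8]2[O:6][C:5](=O)[C@H:7]1[CH:2]=[C:11]2C(F)F>>C[Si](C)(C)[c:9]1[cH:10][cH:8][c:11](C(F)F)[cH:2][cH:7]1.O=[C:5]=[O:6]`. The trimethylsilyl group sits on C9, next to the bridgehead C7, and the difluoromethyl group sits on C11, next to the bridgehead C8.

B: What links the two bridgeheads?

A: Two bridges of ring carbons, C9 and C10 in one, C2 and C11 in the other. The third bridge runs through C5 and O6, and C5 bears the carbonyl oxygen.

B: Which bonds go?

A: C7-C5 and C8-O6 break. C5 and O6 leave as `O=C=O`, and the six carbons C7, C9, C10, C8, C11 and C2 remain as the benzene ring of `C[Si](C)(C)c1ccc(C(F)F)cc1`. The step drawn here, read from left to right, is a retro-Diels-Alder loss of carbon dioxide from the bicyclic adduct of a 2-pyrone and an alkyne.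

B: What would one expect from the structures alone?

A: The forecaster judged that both groups would have only a mild influence on the barrier. It reasoned that the growing benzene ring should ease the saddle point. It expected a negative reaction energy from the new benzene ring and the expelled carbon dioxide.

B: How high is the climb, then?

A: What follows is electronic energy at ωB97M-V/def2-TZVP on geometries from B3LYP-D3(BJ)/def2-SVP in the gas phase wherever nothing else is named, with each barrier counted from the reactant at its lowest located minimum. On that footing the step has a 19.9 kcal/mol barrier in electronic energy above the reactant at its lowest located minimum at ωB97M-V/def2-TZVP//B3LYP-D3(BJ)/def2-SVP in the gas phase. The blind forecast of 27.0 kcal/mol for the barrier in electronic energy above the reactant at its lowest located minimum at ωB97M-V/def2-TZVP//B3LYP-D3(BJ)/def2-SVP in the gas phase came out 7.1 kcal/mol too high.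

B: What does zero-point energy do to that figure?

A: With that term the step shows an 18.2 kcal/mol barrier in electronic energy with zero-point energy above the reactant at its lowest located minimum at ωB97M-V/def2-TZVP//B3LYP-D3(BJ)/def2-SVP in the gas phase.

B: And enthalpy?

A: The enthalpy route gives an 18.2 kcal/mol barrier in enthalpy above the reactant at its lowest located minimum at ωB97M-V/def2-TZVP//B3LYP-D3(BJ)/def2-SVP in the gas phase.

B: The free energy of activation is the difference in free energy between the saddle point and the reactant. Where does it stand here?

A: The calculation arrives at an 18.3 kcal/mol barrier in free energy (harmonic, 1 atm) above the reactant at its lowest located minimum at ωB97M-V/def2-TZVP//B3LYP-D3(BJ)/def2-SVP in the gas phase. On the geometry level, going from electronic energy to free energy (harmonic, 1 atm) at B3LYP-D3(BJ)/def2-SVP in the gas phase lowers the barrier, counted from the reactant at its lowest located minimum, by 1.6 kcal/mol.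

B: And with the low modes handled separately?

A: That treatment yields an 18.1 kcal/mol barrier in free energy (low modes after Grimme, 1 atm) above the reactant at its lowest located minimum at ωB97M-V/def2-TZVP//B3LYP-D3(BJ)/def2-SVP in the gas phase.

B: Last, the standard state.

A: The harmonic treatment in that state has an 18.3 kcal/mol barrier in free energy (harmonic, 1 M) above the reactant at its lowest located minimum at ωB97M-V/def2-TZVP//B3LYP-D3(BJ)/def2-SVP in the gas phase. The low-mode treatment in that state has an 18.1 kcal/mol barrier in free energy (low modes after Grimme, 1 M) above the reactant at its lowest located minimum at ωB97M-V/def2-TZVP//B3LYP-D3(BJ)/def2-SVP in the gas phase.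

B: Where does the step lead?

A: The step shows a -44.3 kcal/mol reaction energy in electronic energy between the minima at the two ends of the path at ωB97M-V/def2-TZVP//B3LYP-D3(BJ)/def2-SVP in the gas phase. The geometry level gives a -50.5 kcal/mol reaction energy in electronic energy between the minima at the two ends of the path at B3LYP-D3(BJ)/def2-SVP in the gas phase.

B: And with the two products apart?

A: Separation gives a -40.1 kcal/mol reaction energy in electronic energy between the separate, relaxed molecules of the two sides at ωB97M-V/def2-TZVP//B3LYP-D3(BJ)/def2-SVP in the gas phase. The blind forecast of -42.0 kcal/mol for the reaction energy in electronic energy between the separate, relaxed molecules of the two sides at ωB97M-V/def2-TZVP//B3LYP-D3(BJ)/def2-SVP in the gas phase came out 1.9 kcal/mol too low, which counts as a hit.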